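The problem as it is set: methane, `C`, adds to the charge-separated reactant `[H]/[O+]=C(/C)N/C=C(/[O-])O` in one step, written with labels as `[H]/[O+]=[C:6](/C)[NH:9]/[CH:1]=C(/[O-])O.[CH4:4]>>C[C:6](O)([NH:9][CH2:1]C(=O)O)[CH3:4]`. How high is the barrier, and which of the two bonds to the moving hydrogen, C4-H4 or C1-H4, is further along at the transition state? The convention for the answer is this: unless something else is named, an energy here is an electronic energy at B3LYP-D3/TZVP in the gas phase, and a barrier is counted from the separate reactants, each as the data set optimised it on its own. The energies are the RGD1 data set's own, at B3LYP-D3/TZVP; the set assigned the saddle point to this reaction with a trained classifier and reports no path followed from it at a DFT level; bond orders and charges are ours, at B3LYP-D3(BJ)/def2-SVP on the data set's geometries.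

The solution begins with the drawn structures. In the reactant, C6 carries a methyl group, a protonated oxygen drawn with a formal positive charge, and N9. N9 in turn is bonded to C1, and C1 is drawn with a double bond to a carbon that bears a hydroxyl group and an oxygen with a formal negative charge. In the product both formal charges are gone. C6 holds two methyl groups, a hydroxyl group and N9, and C1 has become a methylene group next to a carboxylic acid. Three bonds differ between the two pictures as drawn. C4-H4 in methane breaks. C1-H4 forms. C6-C4 forms. The reacting atoms H4, C4, C6, N9 and C1 make up a ring of five atoms at the transition state.

The first question is the height of the barrier. The forecaster reasoned that C1 should want a proton and that C6 should want a carbanion. It expected the neutral product to be much more stable than the charged reactant, and it expected this driving force to pull the barrier down somewhat. Against that, the forecaster judged methane to be the worst possible hydrogen donor, with a strong and unactivated bond. It reasoned that breaking this bond while a carbon-carbon bond forms in a small ring would demand a large distortion. The barrier was therefore expected to lie well above those of ordinary pericyclic steps.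

For this case the calculation gives a barrier of 41.5 kcal/mol in electronic energy at B3LYP-D3/TZVP in the gas phase (above the separate reactants, each as the data set optimised it on its own). On the height: the blind forecast of 58.0 kcal/mol for the barrier in electronic energy at B3LYP-D3/TZVP in the gas phase (above the separate reactants, each as the data set optimised it on its own) came out 16.5 kcal/mol too high. Between the two sides the calculation gives a reaction energy of -28.6 kcal/mol in electronic energy at B3LYP-D3/TZVP in the gas phase (between the molecules of the two sides, each as the data set optimised it on its own). For the back reaction it gives a 70.1 kcal/mol reverse barrier in electronic energy at B3LYP-D3/TZVP in the gas phase (above the product as the data set optimised it on its own).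

The second question is where H4 stands between its two carbons at the saddle point. The forecaster expected the hydrogen to sit roughly between C4 and C1. It reasoned that the collapse of charge would reward prompt delivery of the proton to C1.

The geometry of the saddle point shows 1.34 Å for C1-H4 and 2.38 Å for C6-C4 and 1.51 Å for C4-H4 at the transition state. On the new bond to hydrogen: the forecast of 1.40 Å for C1-H4 came out 0.06 Å too long, which counts as a hit. On the bond in methane: the forecast of 1.38 Å for C4-H4 came out 0.13 Å too short, which counts as a hit.

Lengths of unlike bonds are hard to set against each other, and bond orders serve here; bond orders are Wiberg bond orders in the IAO basis and charges are IAO charges, at B3LYP-D3(BJ)/def2-SVP on the data set's geometries. The calculation gives C4-H4 with a bond order of 0.40 at the transition state and C1-H4 with a bond order of 0.53. On each bond's share of its change: C4-H4 has made 59% of its change in bond order, and C1-H4 has made 57% of its change in bond order. On the comparison that was asked for: at the transition state, C4-H4 and C1-H4 are about equally far along.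

The carbon-carbon bond completes the ring. The calculation gives C6-C4 with a bond order of 0.34 at the transition state, and C6-C4 has made 35% of its change in bond order. The charges at the same geometry are -0.63 e on C4, 0.36 e on C6 and 0.14 e on H4. Over the whole step, the three forming and breaking bonds have made 50% of their change in bond order on average, and this is a central transition state.

Answer: a barrier of 41.5 kcal/mol in electronic energy at B3LYP-D3/TZVP in the gas phase (above the separate reactants, each as the data set optimised it on its own); C4-H4 and C1-H4 equally far along at the transition state.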